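`N[C:7](O)=[O:5].C[C:2](C)=[CH2:4]`

I start with the bonds. C2-C7 forms. C4-O5 forms. C2-C4 drops to a single bond, and C7-O5 drops to a single bond as well. That is the whole ledger of this step.

Now the molecules. One is `N[C:7](O)=[O:5]`, where C7 carries an amino group, a hydroxyl group and the doubly bonded O5. The other is `C[C:2](C)=[CH2:4]`, where C2 bears two methyl groups and C4 is the methylene end. I join the substituted carbon C2 to the carbonyl carbon C7. I join the methylene carbon C4 to the oxygen O5. The result is `C[C:2]1(C)[C:7](N)(O)[O:5][CH2:4]1`, a saturated ring of three carbons and one oxygen, with the amino and hydroxyl groups still on C7 and both methyl groups still on C2.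

At the saddle point the reacting atoms C2, C7, O5 and C4 form a ring of four atoms. The saddle point and the minima on both sides of it were optimised at B3LYP-D3(BJ)/def2-SVP in the gas phase. Every other level I look at is a single point on those geometries.

What is open? How high is the barrier at the level of the geometries? What does each of the other levels give for it? Which way does each shift go, and by how much?

I fix the convention before any energy: unless something else is named, an energy here is an electronic energy at B3LYP-D3(BJ)/def2-SVP in the gas phase, and a barrier is counted from the separated molecules.

I take the level of the geometries to begin with. The calculation finds a 64.8 kcal/mol barrier in electronic energy above the separated molecules at B3LYP-D3(BJ)/def2-SVP in the gas phase.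

Next comes the second level on my list. That leaves a 71.4 kcal/mol barrier in electronic energy above the separated molecules at B3LYP/def2-SVP//B3LYP-D3(BJ)/def2-SVP in the gas phase. Between these two, at B3LYP-D3(BJ)/def2-SVP, in electronic energy, the D3(BJ) dispersion term lowers the barrier, counted from the separated molecules, by 6.5 kcal/mol.

Now a different level, on the same geometries. There I get a 69.8 kcal/mol barrier in electronic energy above the separated molecules at M06-2X/def2-TZVP//B3LYP-D3(BJ)/def2-SVP in the gas phase. Going from B3LYP-D3(BJ)/def2-SVP to M06-2X/def2-TZVP//B3LYP-D3(BJ)/def2-SVP, in electronic energy in the gas phase, raises the barrier, counted from the separated molecules, by 5.0 kcal/mol.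

One level remains. Its answer is a 68.6 kcal/mol barrier in electronic energy above the separated molecules at ωB97M-V/def2-TZVP//B3LYP-D3(BJ)/def2-SVP in the gas phase. Going from B3LYP-D3(BJ)/def2-SVP to ωB97M-V/def2-TZVP//B3LYP-D3(BJ)/def2-SVP, in electronic energy in the gas phase, raises the barrier, counted from the separated molecules, by 3.8 kcal/mol.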